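In `C[N-:9][N+:4]#[C:1]C(F)(F)F.C[C:7](CC(F)F)=[O:8]>>C[N:9]1[N:4]=[C:1](C(F)(F)F)[O:8][C@@:7]1(C)CC(F)F`, C1 carries a trifluoromethyl group and N9 a methyl group, and N4 stands between them. N4 bears the formal positive charge and N9 the formal negative charge. C7 carries a methyl group and a methylene group that leads on to a difluoromethyl end, and it is doubly bonded to O8. As drawn, from left to right, this step is a 1,3-dipolar cycloaddition of a nitrile imine to a carbonyl group. Partner A is `C[N-:9][N+:4]#[C:1]C(F)(F)F`, which bears C1, N4 and N9, and partner B is `C[C:7](=[O:8])CC(F)F`, which bears C7 and O8. Two bonds form, C1-O8 and N9-C7. The product is a five-membered ring. In the same step, the O8-C7 double bond drops to a single bond and the C1-N4 triple bond drops to a double bond. Does the path pass through an intermediate? How far have the new bonds come at the transition state, and which partner gives up charge to the other? How high is the barrier, and where does the step end?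

The path runs in one stage. The saddle point has lengths of 2.04 Å for C1-O8 and 2.20 Å for N9-C7 at the transition state. For comparison, the finished ring has a C1-O8 distance of 1.37 Å at the product end of the path and an N9-C7 distance of 1.48 Å. For the electronic picture of this structure, charges are IAO charges and bond orders are Wiberg bond orders in the IAO basis, at B3LYP-D3(BJ)/def2-SVP. Which of the two new bonds has come further? The bond order of C1-O8 at the transition state, 0.26, and that of N9-C7, 0.27, are about the same, and N9-C7 and C1-O8 are about equally far along at the transition state. In terms of progress, C1-O8 has covered 25% of the way to its product bond order at the transition state, and N9-C7 has covered 28% of the way to its product bond order. The drawn multiple bonds stand at a bond order of 1.96 for C1-N4 and a bond order of 1.56 for O8-C7. Where does this structure lie between the two ends of the path? This is an early transition state. And the flow of charge between the partners? Partner A has given up 0.09 e of charge at the transition state, and partner B has taken up 0.09 e of charge at the transition state. The reacting carbon of partner A shows -0.10 e on C1 at the reactant end of the path and 0.03 e on C1 at the transition state.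

That leaves the energies. Unless something else is named, an energy here is an electronic energy at ωB97M-V/def2-TZVP on geometries from B3LYP-D3(BJ)/def2-SVP in the gas phase and a barrier is counted from the complex of the two partners. The calculation gives a 12.4 kcal/mol barrier at ωB97M-V/def2-TZVP//B3LYP-D3(BJ)/def2-SVP in the gas phase, in electronic energy, above the complex of the two partners. The step ends with a reaction energy of -50.1 kcal/mol at ωB97M-V/def2-TZVP//B3LYP-D3(BJ)/def2-SVP in the gas phase, in electronic energy, between the minima at the two ends of the path.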